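`CO[C:7]([O:1][C@@H:5](c1cccc([N+](=O)[O-])c1)[CH:8]=[CH2:6])=[CH2:2]`

How much does the barrier of this step differ from one level of theory to the next?

Start with the ring of six reacting atoms at the saddle point, C2, C7, O1, C5, C8 and C6, and with the step as drawn: `CO[C:7]([O:1][C@@H:5](c1cccc([N+](=O)[O-])c1)[CH:8]=[CH2:6])=[CH2:2]>>CO[C:7](=[O:1])[CH2:2][CH2:6]/[CH:8]=[CH:5]\c1cccc([N+](=O)[O-])c1`. As drawn, from left to right, this step is a Claisen-type [3,3]-sigmatropic rearrangement of an allyl vinyl or allyl aryl ether, sulfide or amine.

Let us read the reactant atom by atom. C7 carries a methoxy group, is bonded to O1 and has a double bond to the methylene carbon C2. O1 links C7 to C5, and C5 bears the nitrophenyl ring and C8, which has a double bond to the methylene carbon C6. Now the changes: C2-C6 forms and O1-C5 breaks. C7-O1 rises to a double bond, C5-C8 rises to a double bond, C2-C7 drops to a single bond, and C8-C6 drops to a single bond. In the product, C7 is the carbonyl carbon of a methyl ester, C2 and C6 are two methylene groups in a chain, and the double bond between C8 and C5 stands next to the nitrophenyl ring. At the saddle point the six atoms lie roughly as in the boat form of cyclohexane, not as in its chair form.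

Your question turns on where each number comes from. The saddle point and the minima on both sides were optimised at B3LYP-D3(BJ)/def2-SVP, the geometry's own level. Each other level is a single point on those geometries. Three questions are open. How high is the barrier at the geometry's own level? What does each other level give for the barrier and the reaction energy? And how large is each shift against the geometry's own level?

Energies are given in electronic energy at B3LYP-D3(BJ)/def2-SVP in the gas phase and a barrier is counted from the reactant at its lowest located minimum, unless something else is named. The climb to the saddle point comes out as a barrier of 20.9 kcal/mol at B3LYP-D3(BJ)/def2-SVP in the gas phase, in electronic energy, above the reactant at its lowest located minimum. For the step as a whole, the calculation finds a reaction energy of -39.1 kcal/mol at B3LYP-D3(BJ)/def2-SVP in the gas phase, in electronic energy, between the reactant and the product, each at its lowest located minimum.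

Now take a second functional on the same basis set. Single points on those geometries yield a barrier of 24.1 kcal/mol at PBE0-D3(BJ)/def2-SVP//B3LYP-D3(BJ)/def2-SVP in the gas phase, in electronic energy, above the reactant at its lowest located minimum. The step as a whole stands at a reaction energy of -40.9 kcal/mol at PBE0-D3(BJ)/def2-SVP//B3LYP-D3(BJ)/def2-SVP in the gas phase, in electronic energy, between the reactant and the product, each at its lowest located minimum. Set against B3LYP-D3(BJ)/def2-SVP, PBE0-D3(BJ)/def2-SVP//B3LYP-D3(BJ)/def2-SVP raises the barrier, counted from the reactant at its lowest located minimum, by 3.2 kcal/mol; both barriers are in electronic energy in the gas phase.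

Then turn to a third functional, on a basis set of its own. Here single points on the same geometries yield a barrier of 27.5 kcal/mol at M06-2X/6-311+G(d,p)//B3LYP-D3(BJ)/def2-SVP in the gas phase, in electronic energy, above the reactant at its lowest located minimum. For the step as a whole there is a reaction energy of -36.8 kcal/mol at M06-2X/6-311+G(d,p)//B3LYP-D3(BJ)/def2-SVP in the gas phase, in electronic energy, between the reactant and the product, each at its lowest located minimum. Set against B3LYP-D3(BJ)/def2-SVP, M06-2X/6-311+G(d,p)//B3LYP-D3(BJ)/def2-SVP raises the barrier, counted from the reactant at its lowest located minimum, by 6.6 kcal/mol; both barriers are in electronic energy in the gas phase.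

Keep that functional and take one more basis set. Single points on those geometries now yield a barrier of 28.1 kcal/mol at M06-2X/def2-TZVP//B3LYP-D3(BJ)/def2-SVP in the gas phase, in electronic energy, above the reactant at its lowest located minimum. The step as a whole stands at a reaction energy of -35.7 kcal/mol at M06-2X/def2-TZVP//B3LYP-D3(BJ)/def2-SVP in the gas phase, in electronic energy, between the reactant and the product, each at its lowest located minimum. Set against B3LYP-D3(BJ)/def2-SVP, M06-2X/def2-TZVP//B3LYP-D3(BJ)/def2-SVP raises the barrier, counted from the reactant at its lowest located minimum, by 7.2 kcal/mol; both barriers are in electronic energy in the gas phase.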